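What barrier and what transition state belong to the step `C1CC[C:6]([C:3](C2OCCO2)=[O:2])=[C:7]([CH3:5])C1>>C1CC/[C:6](=[C:3](\C2OCCO2)[OH:2])[C:7](=[CH2:5])C1`, and how does a forecast made from the structures alone compare with the calculation?

On seeing the structures, the forecaster pictured a cyclic transition state through C5, C7, C6, C3 and O2, with H5 carried across it. As drawn, from left to right, this step is a [1,5] sigmatropic shift of hydrogen from a methyl group, cis to the carbonyl group, to the oxygen of an enone or enal, giving a dienol.

The drawing gives the rest of the frame. The reactant has a six-membered carbocycle and a second, five-membered ring that holds two oxygen atoms. C7 and C6 are joined by the double bond of the carbocycle. C7 carries the methyl carbon C5, and H5 is one of the three hydrogens on C5. C6 carries the carbonyl carbon C3, and C3 carries O2 as well as the five-membered ring. In the product, C5 is a methylene end on C7, C6 is doubly bonded to C3, and O2 bears the former H5 as a hydroxyl. As drawn, H5-C5 breaks and H5-O2 forms. C5-C7 rises to a double bond, C6-C3 rises to a double bond, C7-C6 drops to a single bond and C3-O2 drops to a single bond.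

The forecaster reasoned that the carbocycle would keep C5 and C3 cis to one another, and that the cyclic array would be easy to reach. It reasoned that this should help the barrier. The forecaster judged that the dienol would be less stable than the ketone, because a strong carbonyl bond would be traded for a weaker carbon-carbon double bond and a hydroxyl. The step was thought to be endothermic. The forecaster reasoned that this would keep the barrier up and would push the transition state toward the product side. It expected H5 to be well detached from C5 and fairly close to O2. The forecaster concluded that the transition state would be late.

Now the calculation. Here the level is PBE0-D3(BJ)/def2-SVP//B3LYP-D3(BJ)/def2-SVP in the gas phase, energies are told in electronic energy and a barrier is measured from the reactant at its lowest located minimum, save where something else is named. The step carries an 11.3 kcal/mol reaction energy in electronic energy between the reactant and the product, each at its lowest located minimum at PBE0-D3(BJ)/def2-SVP//B3LYP-D3(BJ)/def2-SVP in the gas phase. For the surrounding medium, at B3LYP-D3(BJ)/def2-SVP, in electronic energy, the SMD (solvation model based on density) continuum model of toluene in place of the gas phase moves the barrier, counted from the reactant at its lowest located minimum, by 0.4 kcal/mol: the two values count as about the same. Next, at B3LYP-D3(BJ)/def2-SVP, in electronic energy, the SMD (solvation model based on density) continuum model of acetonitrile in place of the gas phase moves the barrier, counted from the reactant at its lowest located minimum, by 0.7 kcal/mol: the two values count as about the same. For the height of the barrier itself, with the saddle point and the minima on both sides kept as optimised at B3LYP-D3(BJ)/def2-SVP, the barrier in electronic energy above the reactant at its lowest located minimum in the gas phase comes to 29.5 kcal/mol at B3LYP-D3(BJ)/def2-SVP, 33.3 kcal/mol at B3LYP-D3(BJ)/6-31G(d), 35.7 kcal/mol at M06-2X/6-31G(d), 32.9 kcal/mol at ωB97X-D/6-311+G(d,p) and 27.9 kcal/mol at PBE0-D3(BJ)/def2-SVP. The blind forecast of 36.0 kcal/mol for the barrier in electronic energy above the reactant at its lowest located minimum at PBE0-D3(BJ)/def2-SVP//B3LYP-D3(BJ)/def2-SVP in the gas phase was 8.1 kcal/mol too high.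

The next question is the saddle point. It has a single imaginary frequency of 1741i cm-1. The path runs in one stage. Of the stretching of the two forming and breaking bonds in the imaginary mode, H5-O2 makes up 55%; of the stretching of the two forming and breaking bonds in the imaginary mode, H5-C5 makes up 45%.

The two bonds to the migrating hydrogen come next, beginning on the carbon side. The calculation has an H5-C5 distance of 1.10 Å at the reactant end of the path and an H5-C5 distance of 1.37 Å at the transition state. The forecast of 1.42 Å for H5-C5 was 0.05 Å too long, which counts as a hit. On the oxygen side the optimised structure has an H5-O2 distance of 1.24 Å. The forecast of 1.22 Å for H5-O2 was 0.02 Å too short, which counts as a hit. The hydroxyl of the dienol has an H5-O2 distance of 0.97 Å at the product end of the path.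

The electronic structure of the saddle point remains. By bond order is meant the Wiberg bond order in the IAO basis, by charge the IAO charge, at B3LYP-D3(BJ)/def2-SVP. H5 carries a charge of 0.16 e on H5 at the reactant end of the path and a charge of 0.27 e on H5 at the transition state. C5 carries a charge of -0.39 e on C5 at the reactant end of the path and a charge of -0.45 e on C5 at the transition state. O2 carries a charge of -0.43 e on O2 at the reactant end of the path and a charge of -0.45 e on O2 at the transition state. The two bonds to H5 show an H5-O2 bond order of 0.42 and an H5-C5 bond order of 0.44. Along the frame of carbon and oxygen, the bonds drawn single in the reactant show a C5-C7 bond order of 1.38 and a C6-C3 bond order of 1.38. The two drawn double in the reactant show a C7-C6 bond order of 1.33 and a C3-O2 bond order of 1.37.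

How far has the shift come at the saddle point? H5-O2 stands at 51% of its change in bond order, and H5-C5 stands at 55% of its change in bond order. On average the two forming and breaking bonds stand at 53% of their change in bond order. The structure has a synchronicity of 0.96 at the transition state. H5-C5 and H5-O2 are about equally far along at the transition state. On the position along the path, the blind forecast that the transition state would be late does not hold: the saddle point is central.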